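The groups on and next to the reacting atoms can be read off the reaction as drawn: `C[c:6]1[cH:1][cH:9]c(=O)o[cH:3]1.c1coc([C:5]#[CH:4])c1>>C[C:6]1=[CH:1][C@H:9]2C(=O)O[C@@H:3]1[CH:4]=[C:5]2c1ccco1`. As drawn, from left to right, this step is a Diels-Alder reaction of a 2-pyrone with an alkyne.

What sits at the two reacting atoms of the pyrone, a six-membered ring? C9 carries one hydrogen and is bonded to the ring's carbonyl carbon. C3 carries one hydrogen and is bonded to the ring oxygen. The methyl group stands on C6, the ring neighbour of C3, and C1, the ring neighbour of C9, carries one hydrogen.

What sits at the two carbons of the alkyne? C4 is the terminal carbon and bears one hydrogen. C5 bears the furan ring, attached at the ring carbon next to the furan oxygen.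

Which atoms are newly joined on the product side? Two bonds form, C9-C5 and C3-C4. The furan-bearing carbon is now bonded to the carbon beside the carbonyl group, and the terminal carbon to the carbon beside the ring oxygen.

What becomes of the multiple bonds? Draw the pyrone with double bonds at C9-C1 and C6-C3. C9-C1 drops to a single bond, C6-C3 drops to a single bond, and C1-C6 rises to a double bond. The triple bond C5-C4 stands as a double bond in the product. None of the drawn bonds breaks.

What is the product's skeleton? It is a bridged bicycle with C9 and C3 as its bridgeheads. Three bridges of two atoms each link them: C1 and C6; C5 and C4; the carbonyl carbon and the ring oxygen. Both bridgeheads are drawn with a defined configuration.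

One set of geometries, optimised at B3LYP-D3(BJ)/def2-SVP, serves both levels; all energies are electronic energies in the gas phase; reaction energies are differences between the separate, relaxed molecules of the two sides.

This step's reaction energy is -39.5 kcal/mol at M06-2X/def2-TZVP and -44.1 kcal/mol at ωB97M-V/def2-TZVP; that is a shift of -4.6 kcal/mol.

In this class, with 389 steps counted, the shift has its median at -4.9 kcal/mol; -5.9 kcal/mol to -4.3 kcal/mol holds eight of ten; among those counted, this step lies inside that span.

For a further step of this class, take 4.9 kcal/mol off the value at M06-2X/def2-TZVP, and the result estimates that step's reaction energy at ωB97M-V/def2-TZVP, give or take 1.0 kcal/mol, as far as that span reaches from the median; what the margin covers is the shift's spread among the counted steps, not the error of either level.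

For this step the rule yields -39.5 kcal/mol less 4.9 kcal/mol, that is -44.4 kcal/mol, where ωB97M-V/def2-TZVP gives -44.1 kcal/mol; the two values lie 0.3 kcal/mol apart, inside the margin.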